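In the step drawn as `O=CC1C[CH:8](O)[CH2:9][NH:3]1>>[H]/[C-:9]=[NH+:3]/C(C=O)C[CH2:8]O`, a hydroxyl group sits on C8, and the ring nitrogen N3 sits next to C9.

The class of this step gathers steps that start from one molecule, drawn from two public data sets and recomputed at one level, in each of which, as here, a carbon-hydrogen bond forms, a carbon-carbon bond breaks, a carbon-hydrogen bond breaks and a carbon-nitrogen single bond becomes a double bond. The sorting looks at the changing bonds and at which of them share an atom, at nothing beyond in the molecule; the members hold up to 10 non-hydrogen atoms.

What is the reactant? `O=CC1C[CH:8](O)[CH2:9][NH:3]1` is a five-membered ring of four carbons and one nitrogen. From N3 the ring runs through C9, C8, a methylene carbon and a ring carbon that bears the aldehyde group and is bonded to N3. C8 bears one hydrogen beside its hydroxyl group, C9 bears two hydrogens, H9 being one of them, and N3 bears one hydrogen.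

Which bonds change? C9-H9 breaks and C8-H9 forms. C8-C9 breaks in the same step, and the five-membered ring opens. C9-N3 rises to a double bond. At the saddle point C8, C9 and H9 form a three-membered ring, and N3 lies outside it.

What is new in the product? `[H]/[C-:9]=[NH+:3]/C(C=O)C[CH2:8]O` is an open chain. C8 now bears two hydrogens, the former H9 among them, beside its hydroxyl group. C9 bears one hydrogen and a formal negative charge, and N3, doubly bonded to C9, bears a formal positive charge.

In this class one molecule passes through the saddle point; its barriers here are measured from the minimum at the reactant end of the path, at B3LYP-D3(BJ)/def2-SVP, on that level's own geometries and harmonic frequencies, the gas ideal at 1 atm, 298.15 K. A Gibbs free energy of activation adds to the electronic barrier the changes in zero-point energy, thermal enthalpy and, times minus the temperature, entropy.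

The electronic barrier of this step, 73.0 kcal/mol, becomes 68.2 kcal/mol in free energy: the correction amounts to -4.8 kcal/mol. By itself the entropy term is -0.4 kcal/mol: on one molecule's way to the saddle point, translation and nearly all rotation stay as they were.

89 steps of the class are counted: their median correction is -5.5 kcal/mol, and four of five run from -6.4 kcal/mol to -4.3 kcal/mol; this step's correction lies inside that range. With only the electronic barrier of a further step in hand: take off 5.5 kcal/mol, keep 1.2 kcal/mol as margin; at least four of five counted steps lay inside. Here: 73.0 kcal/mol less 5.5 kcal/mol leaves 67.5 kcal/mol, against 68.2 kcal/mol computed: 0.7 kcal/mol apart, inside the margin. On the same geometries the more reliable ωB97M-V/def2-TZVP gives this step an electronic barrier of 82.9 kcal/mol.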